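Bonds to make, reading `COC(=O)[C:1]1=[CH:8][CH:6]=[CH:7]C1.COC(=O)C[CH:5]=[O:4]>>COC(=O)C[C@@H:5]1[C@H:7]2C[C@:1](C(=O)OC)([CH:8]=[CH:6]2)[O:4]1` from left to right: C7-C5 and C1-O4. The rest of the bookkeeping, as drawn: C5-O4 drops to a single bond, C8-C1 and C7-C6 each drop to a single bond, and C6-C8 rises to a double bond. So the aldehyde carbon C5 ends up on the ring carbon C7, and its oxygen O4 ends up on C1, the ring carbon that carries the ester group. The five-membered ring of the diene stays in the product, now bridged: C1 and C7 are tied by the ring methylene, by C6-C8 and by the new link through O4 and C5.

As drawn, from left to right, this step is a hetero-Diels-Alder reaction of a diene with a heterodienophile.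

The saddle point and the minima on both sides were optimised at B3LYP-D3(BJ)/def2-SVP in gas phase. At that saddle point the reacting atoms form a ring of six atoms, and the arrangement is endo, with the carbonyl group of the ester on C1 turned s-trans to the reacting double bond beside it. How high does it stand? What is the reaction energy? And how far do those two numbers differ from one level to the next, with the structures left exactly as they are?

Energies are given in electronic energy at B3LYP-D3(BJ)/def2-SVP in the gas phase and a barrier is counted from the separated molecules, unless something else is named. On its own optimised structures, the calculation gives the step a 16.7 kcal/mol barrier at B3LYP-D3(BJ)/def2-SVP in the gas phase, in electronic energy, above the separated molecules. The energy balance of the step comes out as a reaction energy of -5.4 kcal/mol at B3LYP-D3(BJ)/def2-SVP in the gas phase, in electronic energy, between the separate, relaxed molecules of the two sides.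

Every other level below is a single point on those structures, and I take them one name at a time. The opening single point yields a 25.6 kcal/mol barrier at B3LYP/def2-SVP//B3LYP-D3(BJ)/def2-SVP in the gas phase, in electronic energy, above the separated molecules. Its energy balance is a reaction energy of 2.5 kcal/mol at B3LYP/def2-SVP//B3LYP-D3(BJ)/def2-SVP in the gas phase, in electronic energy, between the separate, relaxed molecules of the two sides. Set against B3LYP-D3(BJ)/def2-SVP, B3LYP/def2-SVP//B3LYP-D3(BJ)/def2-SVP raises the barrier, counted from the separated molecules, by 8.9 kcal/mol; both barriers are in electronic energy in the gas phase.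

Next, a different basis set. This single point has a 15.8 kcal/mol barrier at B3LYP-D3(BJ)/6-31G(d)//B3LYP-D3(BJ)/def2-SVP in the gas phase, in electronic energy, above the separated molecules. Beside it stands a reaction energy of -5.9 kcal/mol at B3LYP-D3(BJ)/6-31G(d)//B3LYP-D3(BJ)/def2-SVP in the gas phase, in electronic energy, between the separate, relaxed molecules of the two sides. Set against B3LYP-D3(BJ)/def2-SVP, B3LYP-D3(BJ)/6-31G(d)//B3LYP-D3(BJ)/def2-SVP moves the barrier, counted from the separated molecules, by 0.9 kcal/mol: the two values count as about the same; both barriers are in electronic energy in the gas phase.

Now a different functional on the basis set of the geometry's level. Here the step has a 19.0 kcal/mol barrier at ωB97X-D/def2-SVP//B3LYP-D3(BJ)/def2-SVP in the gas phase, in electronic energy, above the separated molecules. For the balance, note a reaction energy of -10.9 kcal/mol at ωB97X-D/def2-SVP//B3LYP-D3(BJ)/def2-SVP in the gas phase, in electronic energy, between the separate, relaxed molecules of the two sides. Set against B3LYP-D3(BJ)/def2-SVP, ωB97X-D/def2-SVP//B3LYP-D3(BJ)/def2-SVP raises the barrier, counted from the separated molecules, by 2.3 kcal/mol; both barriers are in electronic energy in the gas phase.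

Two levels remain, each with its own functional and its own basis set. One of them yields a 20.3 kcal/mol barrier at M06-2X/6-311+G(d,p)//B3LYP-D3(BJ)/def2-SVP in the gas phase, in electronic energy, above the separated molecules. With it comes a reaction energy of -8.8 kcal/mol at M06-2X/6-311+G(d,p)//B3LYP-D3(BJ)/def2-SVP in the gas phase, in electronic energy, between the separate, relaxed molecules of the two sides. Set against B3LYP-D3(BJ)/def2-SVP, M06-2X/6-311+G(d,p)//B3LYP-D3(BJ)/def2-SVP raises the barrier, counted from the separated molecules, by 3.6 kcal/mol; both barriers are in electronic energy in the gas phase.

The remaining single point has a 17.4 kcal/mol barrier at PBE0-D3(BJ)/def2-TZVP//B3LYP-D3(BJ)/def2-SVP in the gas phase, in electronic energy, above the separated molecules. Its balance is a reaction energy of -8.9 kcal/mol at PBE0-D3(BJ)/def2-TZVP//B3LYP-D3(BJ)/def2-SVP in the gas phase, in electronic energy, between the separate, relaxed molecules of the two sides. Set against B3LYP-D3(BJ)/def2-SVP, PBE0-D3(BJ)/def2-TZVP//B3LYP-D3(BJ)/def2-SVP moves the barrier, counted from the separated molecules, by 0.7 kcal/mol: the two values count as about the same; both barriers are in electronic energy in the gas phase.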